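`C[c:5]1[cH:7][cH:3]c(=O)o[cH:8]1.O=[N+]([O-])c1ccc([C:4]#[CH:1])cc1>>C[C:5]1=[CH:7][C@H:3]2C(=O)O[C@@H:8]1[C:4](c1ccc([N+](=O)[O-])cc1)=[CH:1]2`

`C[c:5]1[cH:7][cH:3]c(=O)o[cH:8]1.CC(C)(C)[C:4]#[CH:1]>>CC(C)(C)[C:4]1=[CH:1][C@@H:3]2C(=O)O[C@H:8]1[C:5](C)=[CH:7]2`

Each of the two reactions drawn here, read from left to right, is a Diels-Alder reaction of a 2-pyrone with an alkyne.

The one change between the two structures lies on the alkyne: the 4-nitrophenyl member carries a 4-nitrophenyl group where the tert-butyl member carries a tert-butyl group. This group stands directly on C4, an atom that gains a bond in the reaction. In the 4-nitrophenyl group, a benzene ring is bonded to C4 and holds the nitro group at the opposite ring position; in the tert-butyl group, a quaternary carbon with three methyl groups is bonded to C4. The other alkyne carbon, C1, bears a hydrogen in both members.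

The pyrone is the same in both members. It is a six-membered ring of five carbons and one oxygen, with a carbonyl group next to the ring oxygen. From the carbonyl carbon, the ring runs through C3, C7, C5 and C8 to the ring oxygen, and a methyl group stands on C5.

Two bonds form, C3-C1 and C8-C4, and no bond breaks. C7-C5 rises to a double bond, C3-C7 and C5-C8 each drop to a single bond, and the triple bond C1-C4 drops to a double bond. Each product is a bicyclic lactone: C3 and C8 are bridgehead atoms joined by three bridges, namely the carbonyl carbon with the ring oxygen, C7 with C5, and C1 with C4.

No lower barrier is named where the two lie within 1.0 kcal/mol; electronic energy and the gas phase apply to every barrier here; both members' barriers are counted from the separated molecules; both levels use one set of geometries, optimised at B3LYP-D3(BJ)/def2-SVP. At B3LYP/def2-SVP the barrier is 27.8 kcal/mol for the 4-nitrophenyl member and 30.8 kcal/mol for the tert-butyl member; between the two lies a gap of 3.0 kcal/mol, the 4-nitrophenyl member being the lower. The 4-nitrophenyl member comes to a barrier of 17.7 kcal/mol at B3LYP-D3(BJ)/def2-SVP, the tert-butyl member to one of 19.7 kcal/mol; between the two lies a gap of 2.0 kcal/mol, the 4-nitrophenyl member being the lower. The barriers move by -10.1 kcal/mol for the 4-nitrophenyl member and by -11.1 kcal/mol for the tert-butyl member between B3LYP/def2-SVP and B3LYP-D3(BJ)/def2-SVP; taken as the tert-butyl member's barrier less the 4-nitrophenyl member's, the gap is +3.0 kcal/mol at B3LYP/def2-SVP and +2.0 kcal/mol at B3LYP-D3(BJ)/def2-SVP, a move of 1.0 kcal/mol. With 533 pairs of 315 reactions of this class counted, the median size of a barrier's move is 9.3 kcal/mol, that of a gap's move 0.9 kcal/mol; 2.0 kcal/mol or less is the move of eight gaps in ten; the order that is called at B3LYP/def2-SVP, in 329 pairs, stands at B3LYP-D3(BJ)/def2-SVP in 238, is turned round in 6 and is too close to call in 85; the count takes in this pair too. For a further pair of this class, the gap at B3LYP-D3(BJ)/def2-SVP is usually found within 2.0 kcal/mol of the gap at B3LYP/def2-SVP; a single barrier is another matter: its median move, 9.3 kcal/mol, is at least twice the gap's, 0.9 kcal/mol; the 2.0 kcal/mol comes from the spread of the gaps' moves and says nothing of the error of either level. This pair's own move of the gap, 1.0 kcal/mol, lies within the 2.0 kcal/mol that covers eight cases of ten; and the order stands: the lower barrier is the 4-nitrophenyl member's at B3LYP/def2-SVP and at B3LYP-D3(BJ)/def2-SVP.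

How often such an estimate holds was counted on some computed cases of the class; for further cases it may hold less often.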